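`CCO[C@H:2](C)[CH2:6][N+:9](C)(C)[O-:7]`

Reading the drawing: C2 carries an ethoxy group, a methyl group and H2, and its neighbour C6 is a methylene carbon bonded to N9. N9 is the nitrogen of an amine oxide, with a formal plus on N9 and a formal minus on O7, and it also carries two methyl groups. The step as drawn: `CCO[C@H:2](C)[CH2:6][N+:9](C)(C)[O-:7]>>CCO[C:2](C)=[CH2:6].C[N:9](C)[OH:7]`. The step drawn here, read from left to right, is a Cope elimination.

Left side, one molecule: `CCO[C@H:2](C)[CH2:6][N+:9](C)(C)[O-:7]`, an amine oxide with an ether oxygen on C2, neutral overall, its two formal charges sitting on neighbouring atoms. C2 is a drawn stereocentre here. Right side, two molecules. The first is `[CH2:6]=[C:2](C)OCC`, a vinyl ether: the ethoxy oxygen sits on the alkene carbon C2, and C6 is the methylene end of the alkene. The second is `C[N:9](C)[OH:7]`, dimethylhydroxylamine, where O7 is now a hydroxyl oxygen bearing the former H2.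

One bond is new on the product side: H2-O7 forms. Two bonds are gone: H2-C2 breaks, and C6-N9 breaks. C2-C6 rises to a double bond. The hydrogen that ends up on O7 is the one drawn on C2, and the nitrogen leaves from C6, the neighbouring carbon. On the right, N9 and O7 carry no formal charge, and C2 has no stereo mark.

The class is one in which one molecule becomes two; both reaction energies are taken between the separate, relaxed molecules of the two sides, the reactant side's energy being taken off the product side's; the geometries, the harmonic frequencies and the energies all come from one level, B3LYP-D3(BJ)/def2-SVP in the gas phase; 298.15 K, every species an ideal gas at 1 atm. This step has an electronic reaction energy of 1.3 kcal/mol; in free energy it stands at -16.4 kcal/mol: a correction of -17.7 kcal/mol. By itself the entropy term is -14.7 kcal/mol: each of the two products has translation and rotation of its own, where the one reactant had a single share; zero-point energy and thermal enthalpy make up the other -3.0 kcal/mol of the correction. Whatever the class, over 8,144 computed steps in which one molecule becomes two, the largest with 24 non-hydrogen atoms, the correction has a median of -15.1 kcal/mol, and four in five lie between -17.1 kcal/mol and -13.3 kcal/mol; so a step of no known class is estimated by its electronic reaction energy less 15.1 kcal/mol, with 2.0 kcal/mol as the margin. That margin comes from the steps counted, most of which lose a small molecule, and does not hold for every class: many steps that split a molecule take off about 18 kcal/mol. Counting this class alone, 66 steps give a median correction of -17.1 kcal/mol, four in five between -18.4 kcal/mol and -16.2 kcal/mol; this step lies inside that range. With the class known, take 17.1 kcal/mol off a further step's electronic reaction energy to get the one in free energy, with a margin of 1.3 kcal/mol (how far that range reaches from its median); neither margin says how accurate a reaction energy is at this level: each measures the spread of the correction. On this step, by the count of molecules alone, 1.3 kcal/mol less 15.1 kcal/mol gives -13.8 kcal/mol, 2.6 kcal/mol from the computed -16.4 kcal/mol: outside the count's margin of 2.0 kcal/mol. The class's rule on this step: 1.3 kcal/mol less 17.1 kcal/mol gives -15.8 kcal/mol, 0.6 kcal/mol from the computed -16.4 kcal/mol, inside the class's margin of 1.3 kcal/mol; on this step the class's rule is the closer of the two.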